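`C[N:6]=[N+:9]=[N-:1].CC(C)O[CH:4]=[C:3](C)C`

Let us put the two new bonds on the board straight away: N6-C4 and N1-C3 have to form, and nothing in the drawing has to break. Here is the whole step, with labels on the reacting atoms: `C[N:6]=[N+:9]=[N-:1].CC(C)O[CH:4]=[C:3](C)C>>CC(C)O[C@H:4]1[N:6](C)[N:9]=[N:1][C:3]1(C)C`. As drawn, from left to right, this step is a 1,3-dipolar cycloaddition of an azide to an alkene.

We take the azide atom by atom. N6 carries the methyl group, N9 stands in the middle of the chain with the formal positive charge, and N1 sits at the other end with the formal negative charge. On the alkene, C4 carries a hydrogen and the oxygen of the isopropyl ether, and C3 carries two methyl groups. Each end of the nitrogen chain meets one end of the double bond: N6 pairs with C4, and N1 pairs with C3. In the drawn product the ring runs from C4 through N6, N9, N1 and C3 back to C4, so we are closing a five-membered ring. C4-C3 drops to a single bond there, and N6-N9 drops to a single bond as well. Those are the atoms to keep our eyes on as we walk from the reactant end to the product end.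

Two notes go in the corner of the board. For the energies we write down the setting, unless another is named: electronic energy, B3LYP-D3(BJ)/def2-SVP, the gas phase, with a barrier measured from the complex of the two partners. For the bonds, charges are IAO charges and bond orders are Wiberg bond orders in the IAO basis.

We start the walk at the pair N1 and C3, and beside it the pair N6 and C4. 24% of the way along the stretch of the path in which the bonds change, the electronic energy at B3LYP-D3(BJ)/def2-SVP in the gas phase lies 18.0 kcal/mol above the complex of the two partners; N6-C4 measures 2.43 Å (bond order 0.14), N1-C3 measures 2.22 Å (0.23).

Where does the transition state lie? The transition state lies at 39% of the stretch of the path in which the bonds change. How high does it stand? The calculation gives a barrier that comes to 19.8 kcal/mol in electronic energy above the complex of the two partners at B3LYP-D3(BJ)/def2-SVP in the gas phase. Beside it we set a barrier that comes to 24.7 kcal/mol in electronic energy above the complex of the two partners at ωB97M-V/def2-TZVP//B3LYP-D3(BJ)/def2-SVP in the gas phase.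

How far have the two forming bonds come at that point? At the transition state the two forming bonds stand, on average, at 35% of their change in bond order; under 40% counts as early and over 60% as late, so it is early; the per cent of the stretch measures something else, the place on the way. Which of N6-C4 and N1-C3 has come further there? N1-C3 is further along than N6-C4 at the transition state.

And do the two bonds change together or one after the other? Along the path N1-C3 changes before N6-C4. N1-C3 is half changed at 43% of the stretch of the path in which the bonds change, and N6-C4 is half changed at 63% of that stretch. The path runs in one stage.

We return to N6-C4 and N1-C3. 99% of the way along the stretch of the path in which the bonds change, the electronic energy at B3LYP-D3(BJ)/def2-SVP in the gas phase lies 10.1 kcal/mol below the complex of the two partners; N6-C4 measures 1.60 Å (bond order 0.87), N1-C3 measures 1.50 Å (0.95). The path goes on beyond the point at 99% of that stretch: the energy there is still 13.9 kcal/mol above the minimum at the product end of the path. The calculation assigns the step a reaction energy that comes to -24.0 kcal/mol in electronic energy between the minima at the two ends of the path at B3LYP-D3(BJ)/def2-SVP in the gas phase.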